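The drawing `CO[C:7](=[O:2])[CH-:8][N+:1]#[C:9]c1ccco1>>CO[c:7]1[o:2][c:9](-c2ccco2)[n:1][cH:8]1` places a furan ring directly on C9, joined through the furan carbon next to its oxygen, and a methyl ester group on C8, with C7 as the carbonyl carbon and O2 as the carbonyl oxygen. The step drawn here, read from left to right, is a ring closure of a C-acyl nitrile ylide to an oxazole. In the reactant, C8 carries one hydrogen and the formal negative charge, while its neighbour N1 carries the formal positive charge and is triply bonded to C9. The atoms C9, N1, C8, C7 and O2 form an open chain, with O2 at one end and C9 at the other. The new bond C9-O2 joins these two ends and closes a five-membered ring. C7-O2 drops to a single bond, C8-C7 rises to a double bond, and C9-N1 is drawn double in place of triple. The product is an oxazole with no formal charges, in which O2 is the ring oxygen between C7 and C9, C7 bears the methoxy group and C9 bears the furan ring. Counted from the reactant at its lowest located minimum: electronic energies, gas phase, geometries from B3LYP-D3(BJ)/def2-SVP throughout. The barrier of this step: 8.8 kcal/mol at B3LYP-D3(BJ)/def2-SVP; 6.8 kcal/mol at ωB97M-V/def2-TZVP; the move, -2.0 kcal/mol. The 53 steps of its class computed alike show -1.0 kcal/mol in the median for that change, eight of ten between -2.0 kcal/mol and -0.1 kcal/mol: this step lies at the lower edge of that span. To estimate the barrier at ωB97M-V/def2-TZVP of a next step computed alike, take its barrier at B3LYP-D3(BJ)/def2-SVP, add the median of the class and keep 1.0 kcal/mol as allowance; eight of ten or more of the counted steps lay inside. Before anything is added, this step's two barriers stand 2.0 kcal/mol apart; adding the median gives 7.8 kcal/mol and leaves 1.0 kcal/mol: within the allowance. The 53 steps counted include this step.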